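Let us start with what is drawn: `FC(F)(F)O[C:2]([CH2:8][CH2:9][CH:4]=[CH2:1])=[CH2:7]`. A trifluoromethoxy group sits on C2, and C2 also carries the methylene end C7 by a double bond and the chain carbon C8. At the other end of the chain, C4 is doubly bonded to the methylene end C1, and C4 bears nothing but hydrogen. Going to `FC(F)(F)O[C:2](=[CH2:8])[CH2:7][CH2:1][CH:4]=[CH2:9]`, C1-C7 forms and C9-C8 breaks. C4-C9 rises to a double bond, as does C8-C2. C1-C4 drops to a single bond, and so does C2-C7. The reacting atoms form a ring of six atoms at the transition state, in the chair shape.

What would one expect from the structures alone? The forecaster reasoned that both sides are the same compound, so the reaction energy should vanish apart from conformational differences. For the barrier, the forecaster reasoned from the unsubstituted parent rearrangement in its chair form. It reasoned that the oxygen on C2 could stabilise the transition state, and it thought that the trifluoromethyl group would damp that help. The forecaster concluded that the barrier should lie somewhat below the parent's.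

Now we need a convention: barriers are counted from the reactant at its lowest located minimum; unless something else is named they are given in electronic energy, in the gas phase, at ωB97M-V/def2-TZVP//B3LYP-D3(BJ)/def2-SVP. For our saddle point we write on the board a barrier in electronic energy above the reactant at its lowest located minimum at ωB97M-V/def2-TZVP//B3LYP-D3(BJ)/def2-SVP in the gas phase that comes to 36.9 kcal/mol. On the height of the climb: the blind forecast of 31.0 kcal/mol for the barrier in electronic energy above the reactant at its lowest located minimum at ωB97M-V/def2-TZVP//B3LYP-D3(BJ)/def2-SVP in the gas phase lies 5.9 kcal/mol under the calculated value. The blind forecast of 0.0 kcal/mol for the reaction energy in electronic energy between the separate, relaxed molecules of the two sides at ωB97M-V/def2-TZVP//B3LYP-D3(BJ)/def2-SVP in the gas phase lies 0.8 kcal/mol over the calculated value and counts as a hit.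

Next we walk through the kinds of energy. With zero-point energy, going from electronic energy to electronic energy with zero-point energy at B3LYP-D3(BJ)/def2-SVP in the gas phase moves the barrier, counted from the reactant at its lowest located minimum, by 1.0 kcal/mol, which counts as about the same. One rung on, going from electronic energy to enthalpy at B3LYP-D3(BJ)/def2-SVP in the gas phase lowers the barrier, counted from the reactant at its lowest located minimum, by 1.6 kcal/mol. The free energy of activation is the difference in free energy between the saddle point and the starting minimum, thermal and entropic terms included. In its harmonic form the calculation yields a barrier in free energy (harmonic, 1 M) above the reactant at its lowest located minimum at ωB97M-V/def2-TZVP//B3LYP-D3(BJ)/def2-SVP in the gas phase that comes to 36.9 kcal/mol. When the low modes are treated after Grimme, going from electronic energy to free energy (low modes after Grimme, 1 M) at B3LYP-D3(BJ)/def2-SVP in the gas phase moves the barrier, counted from the reactant at its lowest located minimum, by 0.3 kcal/mol, which counts as about the same.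

Then the starting point of the count. Counting from the other zero, the end of the path itself, we get a barrier in electronic energy above the minimum at the reactant end of the path at ωB97M-V/def2-TZVP//B3LYP-D3(BJ)/def2-SVP in the gas phase that comes to 36.7 kcal/mol.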